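`O=[S:10]1(=O)[CH2:6][CH:1]=[CH:7][CH:4]=[C:3](c2ccoc2)[CH2:5]1`

The sulfur S10 in `O=[S:10]1(=O)[CH2:6][CH:1]=[CH:7][CH:4]=[C:3](c2ccoc2)[CH2:5]1` carries two oxygen atoms and stands in a ring of seven atoms. Its two ring neighbours are methylene carbons, C5 and C6. C6 is attached to C1, one end of the C1-C7 double bond. C5 is attached to C3, which bears a furan ring and is one end of the C4-C3 double bond. Drawn with both sides, the step is `O=[S:10]1(=O)[CH2:6][CH:1]=[CH:7][CH:4]=[C:3](c2ccoc2)[CH2:5]1>>O=[S:10]=O.c1cc([C:3](/[CH:4]=[CH:7]\[CH:1]=[CH2:6])=[CH2:5])co1`. The step drawn here, read from left to right, is a cheletropic loss of sulfur dioxide from a 2,7-dihydrothiepine 1,1-dioxide to a hexa-1,3,5-triene whose middle double bond is cis along the chain.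

Which bonds have to change? C6-S10 and C5-S10 break, two bonds to the same sulfur, and that sulfur leaves with both of its oxygens. In the carbon chain that remains, C6-C1, C7-C4 and C3-C5 each rise to a double bond, while C1-C7 and C4-C3 each drop to a single bond.

How high is the saddle point of this step, and how far does that number depend on the level of theory? The saddle point and the minima on both sides were optimised at B3LYP-D3(BJ)/def2-SVP. The levels M06-2X/6-311+G(d,p) and PBE0-D3(BJ)/def2-TZVP are single points on those geometries. Barriers are counted from the reactant at its lowest located minimum; unless something else is named they are given in electronic energy, in the gas phase, at B3LYP-D3(BJ)/def2-SVP.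

What does a change of level do to the barrier? The two single-point levels come in turn. Going from B3LYP-D3(BJ)/def2-SVP to M06-2X/6-311+G(d,p)//B3LYP-D3(BJ)/def2-SVP, in electronic energy in the gas phase, raises the barrier, counted from the reactant at its lowest located minimum, by 10.5 kcal/mol. For the second of them, going from B3LYP-D3(BJ)/def2-SVP to PBE0-D3(BJ)/def2-TZVP//B3LYP-D3(BJ)/def2-SVP, in electronic energy in the gas phase, raises the barrier, counted from the reactant at its lowest located minimum, by 13.1 kcal/mol.

With the shifts settled, what are the barriers themselves? The barrier in electronic energy above the reactant at its lowest located minimum in the gas phase, always with the saddle point and the minima on both sides as optimised at B3LYP-D3(BJ)/def2-SVP, comes to 20.4 kcal/mol at B3LYP-D3(BJ)/def2-SVP, 30.9 kcal/mol at M06-2X/6-311+G(d,p) and 33.5 kcal/mol at PBE0-D3(BJ)/def2-TZVP.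

One question remains: what energy lies between the two sides of the step? The calculation arrives at a reaction energy in electronic energy between the separate, relaxed molecules of the two sides at B3LYP-D3(BJ)/def2-SVP in the gas phase that comes to 17.1 kcal/mol. Next to it stands a reaction energy in electronic energy between the separate, relaxed molecules of the two sides at M06-2X/6-311+G(d,p)//B3LYP-D3(BJ)/def2-SVP in the gas phase that comes to 20.9 kcal/mol. The remaining level brings a reaction energy in electronic energy between the separate, relaxed molecules of the two sides at PBE0-D3(BJ)/def2-TZVP//B3LYP-D3(BJ)/def2-SVP in the gas phase that comes to 31.3 kcal/mol.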